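What sits on the reacting atoms can be read off the drawing: `c1ccc([C:4]2=[CH:5][CH:7]=[CH:1][C@@H:9]2[SiH3:3])cc1>>c1ccc([C:4]2=[CH:9][C@@H:1]([SiH3:3])[CH:7]=[CH:5]2)cc1`. On the left, C9 is the saturated carbon of a five-membered ring, and it bears the silyl group and a hydrogen. C4, its neighbour in the ring, bears the phenyl group. C1, its neighbour on the other side, bears a hydrogen and belongs to a double bond with C7. C5 and C7 each bear a hydrogen, and C5 is joined to C4 by the second double bond of the ring. On the right, the phenyl group still stands on C4, while the silyl group has moved to C1, which is now the saturated carbon.

Which bonds have to change? The Si3-C1 bond forms and the Si3-C9 bond breaks. C9-C4 rises to a double bond, and so does C7-C5. C1-C7 drops to a single bond, and so does C5-C4. As drawn, from left to right, this step is a [1,5]-sigmatropic shift of a silyl group around a cyclopentadiene ring.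

The drawing fixes which atoms end up bonded to which. It is silent on the height of the barrier, on the place of the transition state and on the number of stages in the path. Each of these needs a number of its own, so what could be reasoned beforehand has to be set down plainly first.

The forecaster pictured the silyl group sliding around the ring from C9 to C1. Silicon would pass through a bridged arrangement and be partly bonded to both carbons at once. The forecaster reasoned that the large diffuse orbitals of silicon would overlap well with two carbons. That overlap should stabilise the bridge. The forecaster guessed a figure for the barrier from this bridged passage. The forecaster reasoned that the shift would be close to degenerate apart from the phenyl group on C4. Breaking at C9 and forming at C1 should then go in step, with silicon roughly midway between the two carbons. The forecaster expected a single stage with no intermediate and a central transition state.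

Now for what can be checked, and a number means nothing until its terms are fixed: the level is B3LYP-D3(BJ)/def2-SVP in the gas phase and the energies are given in electronic energy, unless something else is named; a barrier is counted from the minimum at the reactant end of the path. For the bonds, the bond orders are of Wiberg's kind, in the IAO basis.

Where on the stretch of changing bonds does the highest point lie? The transition state comes at 44% of the stretch of the path in which the bonds change. The atoms to look at there are Si3, C1 and C9: 44% into the stretch of the path in which the bonds change, the electronic energy at B3LYP-D3(BJ)/def2-SVP in the gas phase stands at 14.7 kcal/mol above the minimum at the reactant end of the path; Si3-C1 is 2.14 Å long (bond order 0.45), Si3-C9 is 2.15 Å long (0.42).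

How high is this saddle point, counted from the start? The calculation gives a barrier in electronic energy above the minimum at the reactant end of the path at B3LYP-D3(BJ)/def2-SVP in the gas phase that comes to 14.7 kcal/mol. Beside it stands a barrier in electronic energy above the minimum at the reactant end of the path at ωB97M-V/def2-TZVP//B3LYP-D3(BJ)/def2-SVP in the gas phase that comes to 12.6 kcal/mol. For the height of the barrier, the blind forecast of 15.0 kcal/mol for the barrier in electronic energy above the minimum at the reactant end of the path at B3LYP-D3(BJ)/def2-SVP in the gas phase was 0.3 kcal/mol too high, which counts as a hit. Its place comes next: the blind forecast that the transition state would be central holds: judged by how far the bond changes have come, the transition state is central. Does anything break the path into parts? The forecast that the path would run in one stage holds: the path has a single stage.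

How do the two bonds to silicon run against each other along the stretch? Si3-C1 is half changed at 43% of the stretch of the path in which the bonds change. Si3-C9 is half changed at 44% of that stretch. And their sequence? The blind forecast that the two bonds would change together along the path is left without a verdict here.

Beyond the saddle point, what still has to be known? Look once more at Si3-C1 and Si3-C9: 98% into the stretch of the path in which the bonds change, the electronic energy at B3LYP-D3(BJ)/def2-SVP in the gas phase stands at 4.8 kcal/mol above the minimum at the reactant end of the path; Si3-C1 is 1.94 Å long (bond order 0.77), Si3-C9 is 2.58 Å long (0.07). The point at 98% of that stretch is not the path's end: its energy stands 3.1 kcal/mol above the minimum at the product end of the path. The step carries a reaction energy of 1.7 kcal/mol in electronic energy between the minima at the two ends of the path at B3LYP-D3(BJ)/def2-SVP in the gas phase.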